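A: How far can the median of a class stand in for one of its members? I propose to try it on `Cc1co[cH:4][n:5]1`.

B: Start with the drawings, then. What happens in the molecule?

A: The reactant is a ring of five atoms with one oxygen and one nitrogen, and a methyl group on a ring carbon. C4 sits between the oxygen and N5 and bears H4. In the product, `Cc1c[o+][c-:4][nH:5]1`, the former H4 stands on N5, C4 carries a formal negative charge and the oxygen a formal positive one. With labels: `Cc1co[cH:4][n:5]1>>Cc1c[o+][c-:4][nH:5]1`.

B: Two bonds, then?

A: Yes. C4-H4 breaks. N5-H4 forms. C4 and N5 are neighbours, so the reacting atoms close a ring of three atoms at the transition state.

B: Now the class. What do the members share?

What makes these reactions one class: N5-H4 forms, and C4-H4 breaks; one reactant molecule; the data set of Grambow, Pattanaik and Green, computed anew at B3LYP-D3(BJ)/def2-SVP. Nothing else is shared by rule.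

The numbers of the class are counted over 52 of the reactions of this class from the data set of Grambow, Pattanaik and Green that we have computed anew, drawn by lot, each with a path of our own that joins its two ends.

B: Before you give me an energy, state the convention.

A: Throughout, energies are given in electronic energy at ωB97M-V/def2-TZVP//B3LYP-D3(BJ)/def2-SVP in the gas phase, unless something else is named, and a barrier is counted from the minimum at the reactant end of the path. The anchor is a median barrier of the class of 75.6 kcal/mol in electronic energy above the minimum at the reactant end of the path.

B: And the upper end of the spread?

A: There the count yields a 90th-percentile barrier of the class of 88.3 kcal/mol. On the side of the reaction energies, the card holds a median reaction energy of the class of 51.0 kcal/mol in electronic energy.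

B: That median is not this reaction's barrier. What does the card say for our molecule when our molecule is taken out of the count?

A: For this reaction, the class card's estimate of 75.8 kcal/mol for the barrier in electronic energy above the minimum at the reactant end of the path at ωB97M-V/def2-TZVP//B3LYP-D3(BJ)/def2-SVP in the gas phase, made without this reaction, came out 2.4 kcal/mol too high.

B: How good is the card at this game over its own members?

A: Its record is a mean absolute error of 8.9 kcal/mol for the card's own estimate of the barrier in electronic energy (the median of the other members), each member left out in turn. As a count of close hits, for 10% of the members the left-out estimate lies within two kcal/mol of the calculated barrier.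

B: Then the case itself. How high is its own barrier?

A: The calculation finds a 73.4 kcal/mol barrier in electronic energy above the minimum at the reactant end of the path at ωB97M-V/def2-TZVP//B3LYP-D3(BJ)/def2-SVP in the gas phase.

B: And where does the product end of the path lie?

A: The two minima are separated by a reaction energy of 29.1 kcal/mol in electronic energy between the minima at the two ends of the path at ωB97M-V/def2-TZVP//B3LYP-D3(BJ)/def2-SVP in the gas phase.

B: Where on the path does the saddle point stand?

A: By the computed path, the saddle point is central.

B: On to the lengths. What range does the class span for the forming bond?

A: It runs from a 10th-percentile N5-H4 length of 1.12 Å at the transition states of the class to a 90th-percentile N5-H4 length of 1.25 Å.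

B: What does the card make of that for this reaction?

A: For the forming bond, the class card's estimate of 1.18 Å for N5-H4 at the transition state, made without this reaction, came out 0.08 Å too short. For the breaking bond, the class card's estimate of 1.39 Å for C4-H4 at the transition state, made without this reaction, came out 0.08 Å too long.

B: Give me both calculated lengths side by side.

A: The optimised saddle point has 1.26 Å for N5-H4 and 1.31 Å for C4-H4 at the transition state.

B: Which of the two bonds has come further there? Say what your measure is.

A: As for the measure, the bond orders are of Wiberg's kind, in the IAO basis, at B3LYP-D3(BJ)/def2-SVP. By that measure, at the transition state, C4-H4 and N5-H4 are about equally far along.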